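How high is the barrier? Hold that question for a moment and turn to the drawings. In each the step is a rotation about the bond from carbon to nitrogen in an N-aryl amide. You read such a motion from the atoms at either end of that bond, and that is where you begin each time. The source of the structures and energies is the neural network potential OrbMol v2. Take compound P first: `n1n(Cc2cc[c:3](c3ccccc23)[C:4](=[O:5])[NH:1][c:6]2nccnc2C(=O)NCC2CCC2)ccn1`

Here N1 carries H1 and the pyrazine ring carbon C6, while C4 carries O5 and the naphthalene ring carbon C3. A triazolylmethyl group hangs on the naphthalene, and a second amide, with a cyclobutylmethyl group on its nitrogen, sits on the pyrazine beside C6. The side of O5 of compound P is held by C6 in the form it leaves and by H1 in the form it reaches, and a turn about C4-C3 of compound P comes with the motion. And the axis itself? C4-N1 of compound P moves from 1.39 Å through 1.45 Å at the transition state to 1.39 Å.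

Now compound Q: `[c:11]1([N:7]([C:9]([CH2:8]n2cc(nn2)-c2ccc(-n3ccnc3C)cc2)=[O:10])[CH3:12])cccc(Cl)c1Cl`

This time N7 carries the methyl carbon C12 and the ring carbon C11 of a dichlorophenyl group. C9 carries O10 and the methylene carbon C8, which leads to a triazole ring, and that ring holds a phenyl ring ending in a methylimidazole. The side of O10 of compound Q is held by C12 in the form it leaves and by C11 in the form it reaches. The group joined through C8-C9 of compound Q turns as well, and a turn about N7-C11 of compound Q comes with the motion. C9-N7 of compound Q moves from 1.36 Å through 1.44 Å at the saddle to 1.37 Å.

Finally, compound R: `c1(F)cc[c:14](cc1Cl)[N:17]([CH3:15])[C:16]([c:18]1noc(C(C)C)c1)=[O:13]`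

You see C16 bearing O13 and the isoxazole ring carbon C18, with an isopropyl group elsewhere on that ring. N17 bears the methyl carbon C15 and the ring carbon C14 of a phenyl ring with chlorine and fluorine on it. The side of O13 of compound R is held by C15 in the form it leaves and by C14 in the form it reaches, and the group joined through C18-C16 of compound R turns as well. C16-N17 of compound R moves from 1.36 Å through 1.43 Å at the transition state to 1.37 Å.

How do the barriers rank? Values are gas-phase electronic energy, counted from the starting form. You find a barrier of 8.2 kcal/mol for compound P. Each barrier comes from one starting conformer only. The end minus the start of compound P comes to 0.0 kcal/mol, and the two count as level. Next you meet a climb of 13.2 kcal/mol to the saddle point for compound R, and counted from the start, the final form of compound R is 1.9 kcal/mol higher. After that you reach a climb of 20.3 kcal/mol to the saddle point for compound Q, and the end of compound Q lies 5.2 kcal/mol above the start. From the lowest barrier to the highest the order is compound P, compound R, compound Q. Keep the drawings beside that order as you read it. These molecules differ in more than the groups next to the axis. Read each figure with its own drawing in view. Each molecule has a single located transition state here, and more may exist. A last note on where your energies come from. The potential was built to copy ωB97M-V/def2-TZVPD.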